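The bonds to be made and broken are read off the atom labels of the reaction as drawn: `CO[CH:1]=[C:7]=O.CC(C)[C:3](C)=[C:4]=O>>CO[C@H:1]1[C:7](=O)[C@:3](C)(C(C)C)[C:4]1=O`. The step drawn here, read from left to right, is a [2+2] cycloaddition of two ketenes to a cyclobutane-1,3-dione.

The left side holds two separate molecules. One is methoxyketene, in which C1 is joined by a double bond to C7, and C7 carries a doubly bonded oxygen. The other is isopropylmethylketene, in which C3 is joined by a double bond to C4, and C4 carries a doubly bonded oxygen. The right side holds one molecule with one four-membered ring of carbon atoms.

Two bonds form, and each links one ketene to the other. C1-C4 forms between the end carbon of methoxyketene and the central carbon of isopropylmethylketene. C7-C3 forms the other way round, between the central carbon of methoxyketene and the end carbon of isopropylmethylketene. C1-C7 drops to a single bond, and C3-C4 drops to a single bond. As drawn, no atom pair loses its bond outright. In the product, C7 and C4 stand opposite each other as the ring's carbonyl carbons. C1 bears the methoxy group and one hydrogen, and C3 bears a methyl group and an isopropyl group. Both C1 and C3 are drawn as stereocentres in the product.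

Throughout this class two molecules become one; energies, geometries and harmonic frequencies alike come from B3LYP-D3(BJ)/def2-SVP, gas phase; both reaction energies are differences between the separate, relaxed molecules of the two sides, product side less reactant side. The correction of this step is +3.4 kcal/mol: its reaction energy is -36.5 kcal/mol in electronic energy and -33.1 kcal/mol with zero-point energy. Every vibration keeps some energy even at absolute zero, its zero-point energy; one molecule made from two has more vibrations than the two had together. For the 22,029 computed steps of whatever class in which two molecules become one, the largest with 28 non-hydrogen atoms, the median correction is +4.5 kcal/mol, four in five from +3.4 kcal/mol to +5.6 kcal/mol; without a class to go by, the estimate is the electronic reaction energy plus 4.5 kcal/mol, give or take 1.1 kcal/mol. That margin comes from the classes counted, most of them cycloadditions, and holds less often outside them. Counting this class alone, 52 steps give a median correction of +3.4 kcal/mol, four in five between +3.2 kcal/mol and +3.7 kcal/mol; this step lies inside that range. Knowing the class sharpens the estimate: add 3.4 kcal/mol to the electronic reaction energy of a further step to reach the one with zero-point energy, margin 0.3 kcal/mol (how far that range reaches from its median); such a margin covers the correction alone and says nothing of how accurate either reaction energy is. The coarser rule, worked on this step, gives -32.0 kcal/mol where the calculation has -33.1 kcal/mol: 1.1 kcal/mol apart, inside the coarser rule's margin of 1.1 kcal/mol. The class's rule on this step: -36.5 kcal/mol plus 3.4 kcal/mol gives -33.1 kcal/mol, which is the computed value to the tenth; the nearer estimate is the class's.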